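`Cl[c:5]1o[cH:9][cH:6][cH:3]1.O=C1C=CC(=O)[CH:8]=[C:2]1Br`

Start with the ring of reacting atoms, the ring in which the bonds change: at the saddle point it holds six atoms, C5, C3, C6, C9, C2 and C8. Where do they come from? Read them off the reaction as drawn: `Cl[c:5]1o[cH:9][cH:6][cH:3]1.O=C1C=CC(=O)[CH:8]=[C:2]1Br>>O=C1C=CC(=O)[C@@H:8]2[C@@:5]3(Cl)O[C@H:9]([CH:6]=[CH:3]3)[C@:2]12Br`.

In `Cl[c:5]1[cH:3][cH:6][cH:9]o1`, C5 carries the chlorine, and C5 and C9 are the two carbons bonded to the ring oxygen. In `O=C1C=CC(=O)[C:2](Br)=[CH:8]1`, C2 carries the bromine and is double-bonded to C8. What must change? C5-C8 forms, and C9-C2 forms. C8-C2 drops to a single bond, C5-C3 drops to a single bond, C6-C9 drops to a single bond, and C3-C6 rises to a double bond. As drawn, from left to right, this step is a Diels-Alder reaction. The transition state is endo, with the rest of the dienophile's ring, the ring that holds C8 and C2, pointing towards the diene's two inner carbons, C3 and C6.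

Where was that saddle point found? It and the minima on both sides were optimised at B3LYP-D3(BJ)/def2-SVP, and every other level you meet here is a single point on those geometries. Two questions are open. How high is the barrier at each level? And how far does each level stand from the geometry's own?

Before any number, note that unless something else is named, an energy here is an electronic energy at B3LYP-D3(BJ)/def2-SVP in the gas phase and a barrier is counted from the separated molecules. In the calculation, the step has a barrier of 14.4 kcal/mol in electronic energy above the separated molecules at B3LYP-D3(BJ)/def2-SVP in the gas phase. Take the other two basis sets now. One single point yields a barrier of 13.6 kcal/mol in electronic energy above the separated molecules at B3LYP-D3(BJ)/6-31G(d)//B3LYP-D3(BJ)/def2-SVP in the gas phase. The next yields a barrier of 18.9 kcal/mol in electronic energy above the separated molecules at B3LYP-D3(BJ)/def2-TZVP//B3LYP-D3(BJ)/def2-SVP in the gas phase. What about the other functionals? Here you meet a barrier of 14.0 kcal/mol in electronic energy above the separated molecules at M06-2X/6-31G(d)//B3LYP-D3(BJ)/def2-SVP in the gas phase. The last single point yields a barrier of 10.1 kcal/mol in electronic energy above the separated molecules at PBE0-D3(BJ)/def2-SVP//B3LYP-D3(BJ)/def2-SVP in the gas phase.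

Now the reaction energies, in the same order. The geometry's own level yields a reaction energy that comes to -7.0 kcal/mol in electronic energy between the separate, relaxed molecules of the two sides at B3LYP-D3(BJ)/def2-SVP in the gas phase. Then you have a reaction energy that comes to -8.9 kcal/mol in electronic energy between the separate, relaxed molecules of the two sides at B3LYP-D3(BJ)/6-31G(d)//B3LYP-D3(BJ)/def2-SVP in the gas phase. Next stands a reaction energy that comes to -1.9 kcal/mol in electronic energy between the separate, relaxed molecules of the two sides at B3LYP-D3(BJ)/def2-TZVP//B3LYP-D3(BJ)/def2-SVP in the gas phase. After that comes a reaction energy that comes to -12.5 kcal/mol in electronic energy between the separate, relaxed molecules of the two sides at M06-2X/6-31G(d)//B3LYP-D3(BJ)/def2-SVP in the gas phase. The list closes with a reaction energy that comes to -15.1 kcal/mol in electronic energy between the separate, relaxed molecules of the two sides at PBE0-D3(BJ)/def2-SVP//B3LYP-D3(BJ)/def2-SVP in the gas phase.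

So how far does each level stand from the geometry's own? To begin, going from B3LYP-D3(BJ)/def2-SVP to B3LYP-D3(BJ)/6-31G(d)//B3LYP-D3(BJ)/def2-SVP, in electronic energy in the gas phase, moves the barrier, counted from the separated molecules, by 0.8 kcal/mol: the two values count as about the same. Next, going from B3LYP-D3(BJ)/def2-SVP to B3LYP-D3(BJ)/def2-TZVP//B3LYP-D3(BJ)/def2-SVP, in electronic energy in the gas phase, raises the barrier, counted from the separated molecules, by 4.5 kcal/mol. Then, going from B3LYP-D3(BJ)/def2-SVP to M06-2X/6-31G(d)//B3LYP-D3(BJ)/def2-SVP, in electronic energy in the gas phase, moves the barrier, counted from the separated molecules, by 0.4 kcal/mol: the two values count as about the same. Finally, going from B3LYP-D3(BJ)/def2-SVP to PBE0-D3(BJ)/def2-SVP//B3LYP-D3(BJ)/def2-SVP, in electronic energy in the gas phase, lowers the barrier, counted from the separated molecules, by 4.3 kcal/mol. Outside that comparison, ωB97M-V/def2-TZVP, which benchmarks usually find more accurate, gives this step a barrier of 16.4 kcal/mol and a reaction energy of -12.6 kcal/mol on the same geometries.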